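The question is what "the barrier" of this step means, and how many numbers one saddle point can carry.

In `CCOC(=O)[C:8]#[N+:6][S-:1]`, C8 carries the ester group and is triple-bonded to N6, which bears the formal positive charge; S1, on N6, bears the formal negative charge. In `C1CC[C:9](=[O:3])C1`, C9 is the carbonyl carbon and O3 its oxygen. The ring of this partner has five atoms. The product as drawn is `CCOC(=O)[C:8]1=[N:6][S:1][O:3][C:9]12CCCC2`. The new bonds are C8-C9 and S1-O3, C8-N6 drops to a double bond, and C9-O3 drops to a single bond. C9 ends up as the atom shared by two rings.

As drawn, from left to right, this step is a 1,3-dipolar cycloaddition of a nitrile sulfide to a carbonyl group. This way round is one of two ways in which these two partners could add; calculation alone does not settle which way such partners take in an experiment.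

How high is the saddle point, and how far does its height move with the kind of energy, the level and the medium? For a starting convention, unless something else is named, an energy here is an electronic energy at ωB97M-V/def2-TZVP on geometries from B3LYP-D3(BJ)/def2-SVP in the gas phase and a barrier is counted from the separated molecules. On that footing the step has a barrier of 20.7 kcal/mol in electronic energy above the separated molecules at ωB97M-V/def2-TZVP//B3LYP-D3(BJ)/def2-SVP in the gas phase.

Now the same saddle point goes through the kinds of energy, one by one. The vibrations enter with a barrier of 21.8 kcal/mol in electronic energy with zero-point energy above the separated molecules at ωB97M-V/def2-TZVP//B3LYP-D3(BJ)/def2-SVP in the gas phase. Next comes a barrier of 21.3 kcal/mol in enthalpy above the separated molecules at ωB97M-V/def2-TZVP//B3LYP-D3(BJ)/def2-SVP in the gas phase. The step then shows a barrier of 34.5 kcal/mol in free energy (harmonic, 1 atm) above the separated molecules at ωB97M-V/def2-TZVP//B3LYP-D3(BJ)/def2-SVP in the gas phase.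

The treatment of low modes after Grimme gives each vibration an entropy between that of a harmonic oscillator and that of a free rotor, nearer the rotor the softer the vibration, while zero-point energy and enthalpy stay harmonic. That treatment gives a barrier of 35.3 kcal/mol in free energy (low modes after Grimme, 1 atm) above the separated molecules at ωB97M-V/def2-TZVP//B3LYP-D3(BJ)/def2-SVP in the gas phase.

The standard state is the remaining choice. Its change gives a barrier of 32.6 kcal/mol in free energy (harmonic, 1 M) above the separated molecules at ωB97M-V/def2-TZVP//B3LYP-D3(BJ)/def2-SVP in the gas phase. Joined to the treatment of low modes, the same change gives a barrier of 33.5 kcal/mol in free energy (low modes after Grimme, 1 M) above the separated molecules at ωB97M-V/def2-TZVP//B3LYP-D3(BJ)/def2-SVP in the gas phase.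

What happens when the geometries stay and the level changes? Side by side, the barrier in electronic energy above the separated molecules in the gas phase, always with the saddle point and the minima on both sides as optimised at B3LYP-D3(BJ)/def2-SVP, comes to 18.1 kcal/mol at B3LYP-D3(BJ)/def2-SVP, 28.4 kcal/mol at B3LYP/6-31G(d), 22.0 kcal/mol at M06-2X/6-31G(d), 23.9 kcal/mol at M06-2X/def2-TZVP and 20.7 kcal/mol at ωB97M-V/def2-TZVP. Against the level of the geometries themselves, going from B3LYP-D3(BJ)/def2-SVP to B3LYP/6-31G(d)//B3LYP-D3(BJ)/def2-SVP, in electronic energy in the gas phase, raises the barrier, counted from the separated molecules, by 10.3 kcal/mol. Likewise, going from B3LYP-D3(BJ)/def2-SVP to M06-2X/6-31G(d)//B3LYP-D3(BJ)/def2-SVP, in electronic energy in the gas phase, raises the barrier, counted from the separated molecules, by 3.9 kcal/mol. In the same way, going from B3LYP-D3(BJ)/def2-SVP to M06-2X/def2-TZVP//B3LYP-D3(BJ)/def2-SVP, in electronic energy in the gas phase, raises the barrier, counted from the separated molecules, by 5.8 kcal/mol.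

The medium comes last. Going from the gas phase to a conductor-like polarizable continuum model of acetonitrile at B3LYP-D3(BJ)/def2-SVP, in electronic energy, raises the barrier, counted from the separated molecules, by 2.7 kcal/mol. Likewise, going from the gas phase to the SMD (solvation model based on density) continuum model of acetonitrile at B3LYP-D3(BJ)/def2-SVP, in electronic energy, raises the barrier, counted from the separated molecules, by 3.9 kcal/mol. In the same way, going from the gas phase to a conductor-like polarizable continuum model of toluene at B3LYP-D3(BJ)/def2-SVP, in electronic energy, raises the barrier, counted from the separated molecules, by 1.5 kcal/mol. Finally, going from the gas phase to the SMD (solvation model based on density) continuum model of toluene at B3LYP-D3(BJ)/def2-SVP, in electronic energy, raises the barrier, counted from the separated molecules, by 3.4 kcal/mol.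

Where does the step lead? The step has a reaction energy that comes to -10.8 kcal/mol in electronic energy between the minima at the two ends of the path at B3LYP-D3(BJ)/def2-SVP in the gas phase. The path shows a reaction energy that comes to -26.0 kcal/mol in electronic energy between the minima at the two ends of the path at ωB97M-V/def2-TZVP//B3LYP-D3(BJ)/def2-SVP in the gas phase.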